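What the forecaster had before it were two drawn molecules, the product, the list of bonds that change, and the level and medium for which a barrier was asked. It had no geometry, no energy and no orbital from the calculation. The reaction is `CN(C)C(=O)[CH:1]=[N+:9]=[N-:3].COC(=O)[C:8]#[C:4]C(F)(F)F>>COC(=O)[C:8]1=[C:4](C(F)(F)F)[N:3]=[N:9][C@H:1]1C(=O)N(C)C`, and partner A is `CN(C)C(=O)[CH:1]=[N+:9]=[N-:3]`, which bears C1, N3 and N9, and partner B is `COC(=O)[C:8]#[C:4]C(F)(F)F`, which bears C4 and C8. In partner A the carbon C1 bears the dimethylamide group and is joined to N9, which is joined to the terminal N3. In partner B the triple bond runs between C8, which bears the ester group, and C4, which bears the trifluoromethyl group. Two bonds form, C1-C8 and N3-C4, and the product holds a ring of five atoms.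

The forecaster reasoned that C1 is the nucleophilic end of partner A and that the alkyne, with two acceptor groups, would take up electron density from it. It expected C1-C8 to be the tighter of the two contacts at the saddle point. N3-C4 should stay clearly longer, the forecaster argued, because the terminal nitrogen was thought to be the weaker donor and because its target carbon bears the trifluoromethyl group. For the energy, the forecaster thought that the amide would make partner A less reactive, while the acceptor groups on partner B should compensate. It expected an electronic barrier typical of an activated pair, and it reasoned that the entropy cost of bringing two molecules into one would be added on top of it. With both contacts still long against the product's single bonds, the forecaster judged that the saddle point would lie early on the path.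

Turning to the optimised saddle point, the reacting atoms form a ring of five atoms, and the structure carries a single imaginary frequency of 392i cm-1. The carbon-carbon contact comes out as C1-C8 measuring 2.25 Å at the transition state. The forecast of 2.25 Å for C1-C8 is exactly the calculated value and counts as a hit. The nitrogen-carbon contact appears as N3-C4 measuring 2.21 Å. On this second distance, the forecast of 2.65 Å for N3-C4 is 0.44 Å longer than the calculated value.

The next question is how far the bonding has come at this geometry. For what follows, the charges are IAO charges and the bond orders are of Wiberg's kind, in the IAO basis, at B3LYP-D3(BJ)/def2-SVP. In these terms, the bond order of C1-C8 at the transition state, 0.29, and that of N3-C4, 0.29, are about the same. Set against the product, C1-C8 has covered 29% of the way to its product bond order at the transition state, and N3-C4 has covered 26% of the way to its product bond order. As to the position of the saddle point on the path, the blind forecast that the transition state would be early holds: the saddle point is early. The flow of charge between the partners is also available: partner A has given up 0.18 e of charge at the transition state.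

There remains the height of the barrier. The convention is this: barriers are counted from the separated molecules; unless something else is named they are given in free energy (harmonic, 1 atm), in the gas phase, at ωB97M-V/def2-TZVP//B3LYP-D3(BJ)/def2-SVP. The fragments can be looked at separately, and the electronic distortion energy of partner B at B3LYP-D3(BJ)/def2-SVP in the gas phase, 9.9 kcal/mol, is smaller than that of partner A, 21.8 kcal/mol. Against these costs stands an electronic interaction energy of -26.0 kcal/mol between the two distorted partners at the transition state at B3LYP-D3(BJ)/def2-SVP in the gas phase. The result at the geometry's own level is a 5.6 kcal/mol barrier in electronic energy above the separated molecules at B3LYP-D3(BJ)/def2-SVP in the gas phase. The cycloaddition itself shows a -37.9 kcal/mol reaction energy in free energy (harmonic, 1 atm) between the separate, relaxed molecules of the two sides at ωB97M-V/def2-TZVP//B3LYP-D3(BJ)/def2-SVP in the gas phase. For the quantity that had been asked for, the calculation yields a 26.9 kcal/mol barrier in free energy (harmonic, 1 atm) above the separated molecules at ωB97M-V/def2-TZVP//B3LYP-D3(BJ)/def2-SVP in the gas phase. The blind forecast of 23.0 kcal/mol for the barrier in free energy (harmonic, 1 atm) above the separated molecules at ωB97M-V/def2-TZVP//B3LYP-D3(BJ)/def2-SVP in the gas phase lies 3.9 kcal/mol under the calculated value.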